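`[CH:6]#[N+:5][O-:2].CO[C:1]1=[CH:4]C(=O)CCC1>>CO[C@@:1]12CCCC(=O)[C@@H:4]1[O:2][N:5]=[CH:6]2`

`Br[C:6]#[N+:5][O-:2].CO[C:1]1=[CH:4]C(=O)CCC1>>CO[C@@:1]12CCCC(=O)[C@@H:4]1[O:2][N:5]=[C:6]2Br`

As drawn, from left to right, either reaction is a 1,3-dipolar cycloaddition of a nitrile oxide to an alkene.

The single change between the two structures is the group on C6: a hydrogen atom in the hydrogen member, a bromine atom in the bromo member. In each nitrile oxide, C6 is joined to N5 by a triple bond, N5 carries a formal positive charge, and O2, bonded to N5, carries a formal negative charge. The alkene partner is the same molecule in both members: a cyclohexenone whose six-membered ring holds the double bond C1-C4, with a methoxy group on C1 and the ring carbonyl carbon next to C4. Two bonds form, C6-C1 and O2-C4. C6-N5 drops to a double bond and C1-C4 drops to a single bond, and no pair of atoms bonded in the reactants is parted. The changed group therefore stands directly on C6, an atom that gains a bond. Each product is a bicycle: a new ring of five atoms, C1, C4, O2, N5 and C6, shares the C1-C4 bond with the six-membered ring, and the methoxy group stays on C1. The product of the bromo member bears bromine on C6, and that of the hydrogen member bears hydrogen there.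

Either member's barrier starts from the separated molecules; the barriers are told in electronic energy, in the gas phase; both levels are asked on one set of geometries, optimised at B3LYP-D3(BJ)/def2-SVP; gaps of 1.0 kcal/mol or less are left uncalled. For the hydrogen member the barrier at B3LYP-D3(BJ)/def2-SVP is 18.7 kcal/mol, for the bromo member it is 14.2 kcal/mol; between the two lies a gap of 4.5 kcal/mol, the bromo member being the lower. The barriers at B3LYP-D3(BJ)/def2-TZVP are 21.4 kcal/mol for the hydrogen member and 16.8 kcal/mol for the bromo member; the bromo member's is the lower by 4.6 kcal/mol. Between B3LYP-D3(BJ)/def2-SVP and B3LYP-D3(BJ)/def2-TZVP the two barriers move by +2.7 kcal/mol (the hydrogen member) and +2.6 kcal/mol (the bromo member); the gap, the bromo member's barrier less the hydrogen member's, goes from -4.5 kcal/mol to -4.6 kcal/mol: a move of 0.1 kcal/mol. Among 781 counted pairs that 884 reactions of the class form, by size, the median move is 2.8 kcal/mol for a barrier and 0.3 kcal/mol for a gap, and eight gaps of ten move by 0.7 kcal/mol or less; the order that is called at B3LYP-D3(BJ)/def2-SVP, in 445 pairs, stands at B3LYP-D3(BJ)/def2-TZVP in 378, is turned round in none and is too close to call in 67; this pair is one of those counted. As for a further pair of this class, carry the gap over from B3LYP-D3(BJ)/def2-SVP to B3LYP-D3(BJ)/def2-TZVP unchanged and allow 0.7 kcal/mol, which covers eight cases of ten; a barrier by itself moves by 2.8 kcal/mol in the median, at least twice as far as a gap (0.3 kcal/mol); none of these numbers says how accurate either level is. The gap of this pair moves by 0.1 kcal/mol, which lies within the 0.7 kcal/mol of eight in ten; the pair's order holds: the bromo member has the lower barrier at B3LYP-D3(BJ)/def2-SVP and at B3LYP-D3(BJ)/def2-TZVP.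

How often such an estimate holds was counted on some computed cases of the class; for further cases it may hold less often.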